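`F[B:4](F)[CH2:9]/[CH:5]=[CH:2]/c1ccc(Cl)cc1`

Two fluorines sit on the boron B4 in `F[B:4](F)[CH2:9]/[CH:5]=[CH:2]/c1ccc(Cl)cc1>>F[B:4](F)[C@@H:2](c1ccc(Cl)cc1)[CH:5]=[CH2:9]`. On the left, B4 is bonded to the methylene carbon C9, C5 stands next to it, and C2, the other end of the double bond, carries the para-chlorophenyl ring. On the right, B4 is bonded to C2, which bears a hydrogen, the ring and the vinyl group made of C5 and C9.

What changes between the two sides? B4-C2 forms and B4-C9 breaks. C5-C2 drops to a single bond, and C9-C5 rises to a double bond.

The step drawn here, read from left to right, is a 1,3-borotropic shift of an allylboron compound.

What should the climb cost? The forecaster pictured the boron bridging C9 and C2 at the saddle point. It reasoned that the fluorines would feed lone-pair density into the empty orbital on boron and weaken its grip on the incoming carbon. The forecaster expected the conjugation of the alkene with the ring to be substantially disrupted at the saddle point, and that too should raise the barrier.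

And where should the step end? The product would trade a styrene-type alkene and a primary carbon-boron bond for an isolated terminal vinyl group and a secondary, benzylic carbon-boron bond. The forecaster judged that the lost conjugation and the less substituted alkene would outweigh the new bond, and that the product should lie above the reactant.

How high is the saddle point? What follows is electronic energy at ωB97M-V/def2-TZVP on geometries from B3LYP-D3(BJ)/def2-SVP in the gas phase wherever nothing else is named, with each barrier counted from the reactant at its lowest located minimum. The calculation arrives at a barrier of 32.0 kcal/mol in electronic energy above the reactant at its lowest located minimum at ωB97M-V/def2-TZVP//B3LYP-D3(BJ)/def2-SVP in the gas phase. The blind forecast of 24.0 kcal/mol for the barrier in electronic energy above the reactant at its lowest located minimum at ωB97M-V/def2-TZVP//B3LYP-D3(BJ)/def2-SVP in the gas phase came out 8.0 kcal/mol too low.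

What does the same saddle point come to in other kinds of energy? Zero-point energy comes first, with a barrier of 31.4 kcal/mol in electronic energy with zero-point energy above the reactant at its lowest located minimum at ωB97M-V/def2-TZVP//B3LYP-D3(BJ)/def2-SVP in the gas phase. Enthalpy is next, with a barrier of 30.8 kcal/mol in enthalpy above the reactant at its lowest located minimum at ωB97M-V/def2-TZVP//B3LYP-D3(BJ)/def2-SVP in the gas phase. The harmonic treatment of free energy yields a barrier of 34.1 kcal/mol in free energy (harmonic, 1 atm) above the reactant at its lowest located minimum at ωB97M-V/def2-TZVP//B3LYP-D3(BJ)/def2-SVP in the gas phase. Handling the low modes after Grimme yields a barrier of 32.9 kcal/mol in free energy (low modes after Grimme, 1 atm) above the reactant at its lowest located minimum at ωB97M-V/def2-TZVP//B3LYP-D3(BJ)/def2-SVP in the gas phase.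

For a dissolved species, the standard state is the reference concentration at which its free energy is quoted. With that standard state, the harmonic treatment yields a barrier of 34.1 kcal/mol in free energy (harmonic, 1 M) above the reactant at its lowest located minimum at ωB97M-V/def2-TZVP//B3LYP-D3(BJ)/def2-SVP in the gas phase, and the low-mode treatment yields a barrier of 32.9 kcal/mol in free energy (low modes after Grimme, 1 M) above the reactant at its lowest located minimum at ωB97M-V/def2-TZVP//B3LYP-D3(BJ)/def2-SVP in the gas phase.

Where does the count start? Every barrier so far starts from the reactant at its lowest located minimum. A separate starting point gives a barrier of 31.6 kcal/mol in electronic energy above the minimum at the reactant end of the path at ωB97M-V/def2-TZVP//B3LYP-D3(BJ)/def2-SVP in the gas phase.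

Where does the step lead? The step has a reaction energy of 5.0 kcal/mol in electronic energy between the minima at the two ends of the path at ωB97M-V/def2-TZVP//B3LYP-D3(BJ)/def2-SVP in the gas phase. The geometry method gives a reaction energy of 6.6 kcal/mol in electronic energy between the minima at the two ends of the path at B3LYP-D3(BJ)/def2-SVP in the gas phase. The two sides show a reaction energy of 5.5 kcal/mol in electronic energy between the separate, relaxed molecules of the two sides at ωB97M-V/def2-TZVP//B3LYP-D3(BJ)/def2-SVP in the gas phase. The blind forecast of 5.0 kcal/mol for the reaction energy in electronic energy between the separate, relaxed molecules of the two sides at ωB97M-V/def2-TZVP//B3LYP-D3(BJ)/def2-SVP in the gas phase came out 0.5 kcal/mol too low, which counts as a hit.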